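How high is the barrier when a hydrogen on cobalt moves onto a bound alkene? We put the step on the board and read it from the metal outward: `[CoH:4]<-1(<-[C-]#[O+])(<-[C-]#[O+])(<-[P:1](C)(C)C)<-[CH:5]([C@H](n2cncc2)c2ccc(-c3ccc(F)cc3)cc2)=[CH2:3]1>>[Co:4](<-[C-]#[O+])(<-[P:1](C)(C)C)(<-[C-]#[O+])[C@H:5]([CH3:3])[C@H](n1cncc1)c1ccc(cc1)-c1ccc(cc1)F`. The step is a hydride shift from cobalt to the end carbon of a bound alkene. We settle the notation at once: an arrow in the drawing shows a ligand atom that lends electrons to the metal, and arrows from neighbouring carbons stand for one side-on hold. The ligands on Co4 at the start include trimethylphosphine and two carbon monoxide ligands. We also see H4 on Co4 and the alkene carbons C3 and C5 on the same metal. C3 carries only hydrogens, and C5 carries a carbon that bears an imidazole ring and a fluorobiaryl group. Behind both energies and geometries stands the neural network potential OrbMol v2; OrbMol v2 approximates ωB97M-V/def2-TZVPD, and a small network taught at that level on similar steps corrected both geometries and energies. We sketch the motion next. C3-H4 forms, and Co4-H4 and Co4-C3 pass into an agostic contact. At the end H4 and C3 are held by Co4 in an agostic contact, which the drawing does not show. The starting geometry gets its own corner of the board. The alkene starts turned across the bond from Co4 to H4 and must line up on the way. On Co4, P1 starts opposite H4, and at the end it stands beside H4.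

The forecaster saw the structures, the type of step, the method and a remark on the start, but no number. The forecaster judged that the alkene had to turn about its hold on the metal before C3 could reach H4, at a cost in the back-donation for which the carbonyls already competed. It reasoned that the strongly donating phosphine enriched the metal and held the alkene more firmly than another carbonyl would, while, opposite the hydride, it strengthened the hydride's reactive character only modestly. It therefore expected turning and migration to merge into a moderate barrier. The forecaster further reasoned that leaving the metal on the substituted carbon C5 put the bulky carbon with the imidazole and biaryl groups beside a crowded metal, and it expected a slightly uphill step to an electron-poor alkyl, partly rescued by an agostic contact. It also expected a compact saddle point on this late metal, with the hydrogen still near cobalt, Co4-H4 stretched only modestly and C3-H4 still long.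

Now we turn to the calculation and take the energies first. The measure is gas-phase electronic energy, from the starting form. We find a barrier that comes to 10.1 kcal/mol and a barrier of 7.8 kcal/mol for the way back. The path began from a single initial conformer. On the barrier the forecaster gave 13.0 kcal/mol, which is 2.9 kcal/mol too high. Now we look at the end of the step. The second minimum sits 2.3 kcal/mol above the first, and the forecast of 4.0 kcal/mol for end minus start came out 1.7 kcal/mol too high. The electronic energies contain no zero-point energy, while a hydrogen moves in this step. We turn to the lengths and begin with the bond that H4 leaves. In the reactant form Co4-H4 is 1.46 Å, at the transition state 1.49 Å, in the product form 1.74 Å. The forecast of 1.52 Å for Co4-H4 at the saddle point turned out 0.03 Å too long. We follow H4 onto its new partner. C3-H4 moves from 1.65 Å in the transition state to 1.17 Å in the product form, and for C3-H4 at the saddle point the guess was 1.70 Å, 0.05 Å too long. Now we take the metal and the alkene carbons. At the transition state Co4-C3 is 2.10 Å; it is 2.04 Å in the reactant form and 2.19 Å in the product form. C5-C3 is 1.40 Å in the reactant form, 1.40 Å in the transition state and 1.50 Å in the product form. Co4-C5 goes from 2.07 Å in the transition state to 1.95 Å in the product form. We also chalk in the angles around the moving hydrogen. The angle Co4-H4-C3 is 84° in the transition state, and at the transition state the angle C5-Co4-H4 comes to 88°. Our last lines go in the corner of the board. The complex was treated as a singlet at all three points. One arrangement of the ligands was computed. No other reactive group of the molecule was examined. The earlier and later steps of the cycle were left out.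

The drawing fixed which carbon ends on cobalt, and the calculation did not choose it.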